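`C=CC[N+:1](=[CH2:5])[O-:6].C1[CH:2]=[CH:7]1`

Two bonds have to be made: C5-C2 forms and O6-C7 forms. I see nothing that breaks outright. Let me check that against the structures.

One reactant is `C=CC[N+:1](=[CH2:5])[O-:6]`. N1 carries the formal positive charge, O6 the negative one, and C5 is a methylene end doubly bonded to N1. The allyl group hangs on N1 and takes no part. The other reactant is `C1[CH:2]=[CH:7]1`, a ring of three carbons with its double bond between C2 and C7.

I join the ends. C5 goes to C2, O6 goes to C7. C5-N1 drops to a single bond. C2-C7 drops to a single bond as well. The formal charges on N1 and O6 are gone in the product. What comes out is `C=CC[N:1]1[CH2:5][C@@H:2]2C[C@@H:7]2[O:6]1`, a ring of three carbons fused along C2-C7 to a new ring holding N1, C5, C2, C7 and O6.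

At the saddle point the reacting atoms form a ring of five atoms, and the approach is endo. The saddle point and the minima on both sides were optimised at B3LYP-D3(BJ)/def2-SVP in the gas phase. Every other level is a single point on those structures.

Now my questions. How high is the barrier? What number does each of the other levels give? Which way does each one shift against the level of the geometries, and by how much?

I fix the convention before any energy: unless something else is named, an energy here is an electronic energy at B3LYP-D3(BJ)/def2-SVP in the gas phase, and a barrier is counted from the separated molecules.

I take the barriers level by level, one functional after another. In the calculation, keeping the structures of the saddle point and of the minima on both sides as B3LYP-D3(BJ)/def2-SVP gave them, the barrier in electronic energy above the separated molecules in the gas phase is 1.8 kcal/mol at B3LYP-D3(BJ)/def2-SVP, 1.9 kcal/mol at B3LYP-D3(BJ)/6-31G(d), 0.5 kcal/mol at PBE0-D3(BJ)/def2-SVP, 6.3 kcal/mol at ωB97M-V/def2-TZVP and 6.7 kcal/mol at ωB97X-D/6-311+G(d,p).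

Next the reaction energies, beginning with the level of the geometries. There I get a reaction energy of -56.8 kcal/mol in electronic energy between the separate, relaxed molecules of the two sides at B3LYP-D3(BJ)/def2-SVP in the gas phase. The same functional with the other basis set yields a reaction energy of -58.4 kcal/mol in electronic energy between the separate, relaxed molecules of the two sides at B3LYP-D3(BJ)/6-31G(d)//B3LYP-D3(BJ)/def2-SVP in the gas phase. Then comes a reaction energy of -64.7 kcal/mol in electronic energy between the separate, relaxed molecules of the two sides at PBE0-D3(BJ)/def2-SVP//B3LYP-D3(BJ)/def2-SVP in the gas phase. After that I find a reaction energy of -59.8 kcal/mol in electronic energy between the separate, relaxed molecules of the two sides at ωB97M-V/def2-TZVP//B3LYP-D3(BJ)/def2-SVP in the gas phase. The list closes with a reaction energy of -58.1 kcal/mol in electronic energy between the separate, relaxed molecules of the two sides at ωB97X-D/6-311+G(d,p)//B3LYP-D3(BJ)/def2-SVP in the gas phase.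

Now the shifts of the barrier, in the same order of levels. Set against B3LYP-D3(BJ)/def2-SVP, B3LYP-D3(BJ)/6-31G(d)//B3LYP-D3(BJ)/def2-SVP moves the barrier, counted from the separated molecules, by 0.1 kcal/mol, which counts as about the same, both in electronic energy in the gas phase. Set against B3LYP-D3(BJ)/def2-SVP, PBE0-D3(BJ)/def2-SVP//B3LYP-D3(BJ)/def2-SVP lowers the barrier, counted from the separated molecules, by 1.2 kcal/mol, both in electronic energy in the gas phase. Set against B3LYP-D3(BJ)/def2-SVP, ωB97M-V/def2-TZVP//B3LYP-D3(BJ)/def2-SVP raises the barrier, counted from the separated molecules, by 4.5 kcal/mol, both in electronic energy in the gas phase. Set against B3LYP-D3(BJ)/def2-SVP, ωB97X-D/6-311+G(d,p)//B3LYP-D3(BJ)/def2-SVP raises the barrier, counted from the separated molecules, by 4.9 kcal/mol, both in electronic energy in the gas phase.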